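Take the step as drawn, `C/[C:2](=[N:7]\c1ccc(F)cc1)[O:4][c:6]1ccccc1>>C[C:2]([N:7](c1ccc(F)cc1)[c:6]1ccccc1)=[O:4]`, and start with the groups that sit on or next to its reacting atoms. As drawn, from left to right, this step is a Chapman rearrangement.

What do you find on the left? You find an imidate. C2 carries a methyl group, a double bond to N7 and a single bond to O4. O4 links C2 to C6, and C6 is a ring carbon of an unsubstituted phenyl group. What are C6's neighbours in that ring? They are two carbons, each bearing a hydrogen. N7 carries an aryl group of its own, a fluorophenyl group, with the fluorine on the ring carbon opposite the one bonded to N7. How are N7 and C6 connected on this side? They are linked through C2 and O4.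

And on the right? You find an amide, an isomer of the imidate. O4 is now a carbonyl oxygen on C2, and N7 is bonded to three carbons: C2, C6 and the ring carbon of the fluorophenyl group.

Which bond is new? C6-N7 forms. Which bond is gone? C6-O4 breaks. C6 passes from O4 to N7. What happens at C2? O4-C2 rises to a double bond, and C2-N7 drops to a single bond.

Electronic energies in the gas phase are used throughout; only the level of the energy changes: the geometries are those of B3LYP-D3(BJ)/def2-SVP; each reaction energy is taken between the reactant and the product, each at its lowest located minimum. This step's reaction energy reads -16.2 kcal/mol at B3LYP-D3(BJ)/def2-SVP and -15.0 kcal/mol at B3LYP-D3(BJ)/def2-TZVP: a shift of +1.2 kcal/mol. Among the 151 steps counted for this class, shifts run from +0.2 kcal/mol to +1.6 kcal/mol in eight cases of ten, with a median of +1.0 kcal/mol; among those counted, this step lies inside that span. For a further step of this class, the estimate of the reaction energy at B3LYP-D3(BJ)/def2-TZVP is the value at B3LYP-D3(BJ)/def2-SVP plus 1.0 kcal/mol, give or take 0.8 kcal/mol (how far the span above reaches from its median); that margin is on the change of level alone. For this step the rule yields -16.2 kcal/mol plus 1.0 kcal/mol, that is -15.2 kcal/mol; at B3LYP-D3(BJ)/def2-TZVP the calculation gives -15.0 kcal/mol; 0.2 kcal/mol apart, inside the margin.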